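Start with what is drawn, the nitro member `[O:6]=[C:3]([O-:2])[c:1]1[n:9][o:7][c:8]2cc([N+](=O)[O-])ccc12` and the tert-butyl member `CC(C)(C)c1ccc2[c:1]([C:3](=[O:6])[O-:2])[n:9][o:7][c:8]2c1`. What do you see on the reacting atoms? Both molecules carry the same thing there. A carboxylate carbon C3, with its oxygens O2 and O6, sits on C1 of a five-membered ring. That ring runs from C1 through N9 and O7 to C8, and C8 is one of the two carbons it shares with a benzo ring.

Where is the one change? It is on that benzo ring, on a carbon that gains and loses no bond and has no reacting atom as a neighbour. One ring carbon lies between it and C8, and it stands across the ring from the fused carbon that carries C1. The nitro group stands there in one member, the tert-butyl group in the other.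

Now read the step with the labels in place, here for the nitro member: `O=[N+]([O-])c1ccc2[c:1]([C:3](=[O:6])[O-:2])[n:9][o:7][c:8]2c1>>[O:6]=[C:3]=[O:2].O=[N+]([O-])c1ccc([C:1]#[N:9])[c:8]([O-:7])c1`. Two bonds break, C3-C1 and N9-O7. Carbon dioxide leaves from C1 as C3-O2 rises to a double bond, C1 and N9 end up joined by the triple bond of a cyano group, and O7 ends as a phenolate oxygen on C8. The tert-butyl member is drawn with the same changes.

What would you expect from the structures alone? The forecaster reasoned that the negative charge of the carboxylate would move into the ring system and spread over O7 and the benzo ring in the transition state. It argued that anything stabilizing that charge should lower the barrier. The forecaster expected the nitro group to pull that charge toward itself and to stabilize the transition state. It reasoned that the tert-butyl group could accept no charge and would push electron density into the ring. The forecaster expected the nitro member to have the lower barrier by a gap it fixed in figures.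

What follows is electronic energy at ωB97M-V/def2-TZVP on geometries from B3LYP-D3(BJ)/ma-def2-SVP (with p functions on hydrogen) in a conductor-like polarizable continuum model of acetonitrile wherever nothing else is named, with each barrier counted from the minimum at the reactant end of the path; the geometries were optimised in that medium too. In the calculation, the barrier in electronic energy above the minimum at the reactant end of the path at ωB97M-V/def2-TZVP//B3LYP-D3(BJ)/ma-def2-SVP (with p functions on hydrogen) in a conductor-like polarizable continuum model of acetonitrile of the nitro member lies 2.0 kcal/mol below that of the tert-butyl member. The ranking of the two members: the blind forecast that the nitro member would have the lower barrier holds: the barrier in electronic energy above the minimum at the reactant end of the path at ωB97M-V/def2-TZVP//B3LYP-D3(BJ)/ma-def2-SVP (with p functions on hydrogen) in a conductor-like polarizable continuum model of acetonitrile for the nitro member, 26.9 kcal/mol, is lower than that for the tert-butyl member, 28.9 kcal/mol. The blind forecast of 3.0 kcal/mol for the gap by which the nitro member would lie below the other, both barriers taken in electronic energy above the minimum at the reactant end of the path at ωB97M-V/def2-TZVP//B3LYP-D3(BJ)/ma-def2-SVP (with p functions on hydrogen) in a conductor-like polarizable continuum model of acetonitrile, came out 1.0 kcal/mol too large, which counts as a hit.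

What do the two transition states look like? Take the two bonds that break, N9-O7 and C3-C1, and ask how far each has come. The bond orders are of Wiberg's kind, in the IAO basis, at B3LYP-D3(BJ)/ma-def2-SVP (with p functions on hydrogen). At the transition state of the nitro member, N9-O7 is further along than C3-C1. N9-O7 is further along than C3-C1 at the transition state of the tert-butyl member. And set side by side? The two members are about the same in the mean share of their change in bond order that the two breaking bonds have made, the share of its change in bond order that C3-C1 has made, the share of its change in bond order that N9-O7 has made and the synchronicity, all at the transition state.

Where on the path does the saddle point stand? The transition state is central in both members. Where does the step end? The reaction energy in electronic energy between the minima at the two ends of the path at ωB97M-V/def2-TZVP//B3LYP-D3(BJ)/ma-def2-SVP (with p functions on hydrogen) in a conductor-like polarizable continuum model of acetonitrile for the tert-butyl member, -23.8 kcal/mol, is higher than that for the nitro member, -27.2 kcal/mol.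

One more pair of barriers remains for you to set beside the first. You can read a barrier of 19.2 kcal/mol in electronic energy above the minimum at the reactant end of the path at B3LYP-D3(BJ)/ma-def2-SVP (with p functions on hydrogen) in a conductor-like polarizable continuum model of acetonitrile for the nitro member. Next to it stands a barrier of 21.3 kcal/mol in electronic energy above the minimum at the reactant end of the path at B3LYP-D3(BJ)/ma-def2-SVP (with p functions on hydrogen) in a conductor-like polarizable continuum model of acetonitrile for the tert-butyl member.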